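Let us put the starting structure on the board: `C[C:4](C)(C)[N@H+:5](C(N)=O)[O-:7]`. The centre of everything is N5. It carries a positive formal charge and four substituents: one hydrogen, the oxide oxygen O7 with its negative formal charge, the tert-butyl group joined through its quaternary carbon C4, and a carbamoyl group. With the labels of the second drawing, `CC(C)(C)[N@@H+:5]([O-:7])[C:8](N)=O`, the same molecule has the carbonyl carbon of that carbamoyl group marked as C8. So two different carbons sit on N5, and O7 stands next to both of them. That gives us a fork with two paths.

Path 2 is drawn as `C[C:4](C)(C)[N@H+:5](C(N)=O)[O-:7]>>C[C:4](C)(C)[O:7][NH:5]C(N)=O`. Here C4-O7 forms and C4-N5 breaks, and the tert-butyl group ends up on the oxygen. Path 1 is drawn as `CC(C)(C)[N@@H+:5]([O-:7])[C:8](N)=O>>CC(C)(C)[NH:5][O:7][C:8](N)=O`. Here C8-O7 forms and N5-C8 breaks, and the carbamoyl group ends up on the oxygen. Nitrogen and oxygen stay joined in both products, the hydrogen stays on nitrogen, and neither product carries a formal charge.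

Before any number goes up, we ask what one would expect from these structures. The forecaster reasoned that C8 would be an electrophilic carbon with O7 held right beside it. It pictured O7 adding to that carbon in a bridged arrangement. It thought that the pi system of the carbonyl group would let C8 stay partly bonded to nitrogen and oxygen at once. For C4 the forecaster expected something else. It reasoned that a saturated quaternary carbon would have no low-lying orbital to accept the oxygen lone pair. The forecaster thought that a single sigma bond spread over three centres would have to carry the bridged geometry. The forecaster expected that path 1 would have the lower barrier, and it guessed a size for the gap.

The level is ωB97M-V/def2-TZVP//B3LYP-D3(BJ)/def2-SVP in the gas phase and the energies are given in electronic energy, unless something else is named; a barrier is counted from the minimum at the reactant end of the path. Concerning the order of the two paths, the blind forecast that path 1 would have the lower barrier holds: the barrier in electronic energy above the minimum at the reactant end of the path at ωB97M-V/def2-TZVP//B3LYP-D3(BJ)/def2-SVP in the gas phase on path 2, 53.5 kcal/mol, is higher than that on path 1, 21.5 kcal/mol. The blind forecast of 20.0 kcal/mol for the gap by which path 1 would lie below the other, both barriers taken in electronic energy above the minimum at the reactant end of the path at ωB97M-V/def2-TZVP//B3LYP-D3(BJ)/def2-SVP in the gas phase, came out 12.0 kcal/mol too small.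

Now we walk each path up to its saddle point. Bond orders are Wiberg bond orders in the IAO basis, at B3LYP-D3(BJ)/def2-SVP. We begin with the tert-butyl shift on path 2. C4-O7 has covered 21% of the way to its product bond order at the transition state of path 2, and C4-N5 has covered 67% of the way to its product bond order. At the transition state of path 2, C4-N5 is further along than C4-O7. For the pair of changing bonds, the two forming and breaking bonds have made 44% of their change in bond order on average at the transition state of path 2. The same structure has a synchronicity of 0.48 at the transition state of path 2, and the transition state of path 2 is central.

Now the carbamoyl shift on path 1. C8-O7 has covered 43% of the way to its product bond order at the transition state of path 1, and N5-C8 has covered 16% of the way to its product bond order. C8-O7 is further along than N5-C8 at the transition state of path 1. For this pair of bonds, the two forming and breaking bonds have made 29% of their change in bond order on average at the transition state of path 1. This structure has a synchronicity of 0.54 at the transition state of path 1, and the transition state of path 1 is early.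

With both saddle points on the board, path 1 is favoured over path 2, of the paths computed. Written as one gap, the barrier in electronic energy above the minimum at the reactant end of the path at ωB97M-V/def2-TZVP//B3LYP-D3(BJ)/def2-SVP in the gas phase of path 2 lies 32.0 kcal/mol above that of path 1. We add two further entries beside it. Path 2 has a barrier of 53.1 kcal/mol in electronic energy above the minimum at the reactant end of the path at B3LYP-D3(BJ)/def2-SVP in the gas phase on path 2. Path 1 has a barrier of 24.0 kcal/mol in electronic energy above the minimum at the reactant end of the path at B3LYP-D3(BJ)/def2-SVP in the gas phase on path 1.

The products come next, and the reaction energy in electronic energy between the minima at the two ends of the path at ωB97M-V/def2-TZVP//B3LYP-D3(BJ)/def2-SVP in the gas phase on path 1, -21.2 kcal/mol, is lower than that on path 2, -19.4 kcal/mol. Then we set the two saddle points side by side, and the balance between the changing bonds comes up: the synchronicity at the transition state of path 2, 0.48, is smaller than that at the transition state of path 1, 0.54. As for overall progress, the mean share of their change in bond order that the two forming and breaking bonds have made at the transition state of path 1, 29%, is smaller than that at the transition state of path 2, 44%.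

Does the mean share of bond-order change at the transition state go along with the barrier in this pair?

In this pair the lower barrier in electronic energy above the minimum at the reactant end of the path at ωB97M-V/def2-TZVP//B3LYP-D3(BJ)/def2-SVP in the gas phase goes with the smaller mean share of their change in bond order that the two forming and breaking bonds have made at the transition state.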